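Take `CC[N:2]=[N+:5]=[N-:6].COC(=O)[C:8]#[C:9]C(F)(F)F>>CC[n:2]1[n:5][n:6][c:9](C(F)(F)F)[c:8]1C(=O)OC` and name the bonds that have to be made: N2-C8 and N6-C9. As drawn, from left to right, this step is a 1,3-dipolar cycloaddition of an azide to an alkyne. And what has to be broken? As drawn, no bond is lost outright: N2-N5, N5-N6 and C8-C9 all stay in place as aromatic bonds of the product, each with its bond order changed.

Look at the first molecule, `CC[N:2]=[N+:5]=[N-:6]`, which is ethyl azide. You see a chain of three nitrogens. N2 carries the ethyl group, N5 stands in the middle with a formal plus charge, and N6 at the open end carries a formal minus charge and no substituent. The two atoms that take on new partners are the two ends of that chain, N2 and N6.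

Now the second molecule, `COC(=O)[C:8]#[C:9]C(F)(F)F`. What sits at its triple bond? C8 and C9 are the two alkyne carbons, and each has one substituent: C8 carries the methyl ester group through its carbonyl carbon, and C9 carries the trifluoromethyl group. Neither bears a hydrogen. The two ends of this alkyne differ, and so do the two ends of the azide, so you have to read the pairing off the drawing. Which end meets which carbon? N2, with its ethyl group, bonds to C8, the ester carbon, and N6 bonds to C9, the carbon with the trifluoromethyl group.

The formal charges of the azide are gone in the product, `CC[n:2]1[n:5][n:6][c:9](C(F)(F)F)[c:8]1C(=O)OC`. What is new in it? A five-membered ring of three adjacent nitrogens and two carbons, closed by the new bonds at N2 and N6.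

Counted from the separated molecules: electronic energies, gas phase, geometries from B3LYP-D3(BJ)/def2-SVP throughout. 13.7 kcal/mol at M06-2X/def2-TZVP, 11.6 kcal/mol at ωB97M-V/def2-TZVP: this step's barrier moves by -2.1 kcal/mol between the two. Among the 125 steps of its class computed alike the median move is -2.7 kcal/mol; between -3.2 kcal/mol and -2.3 kcal/mol lie eight of ten: this step lies over the upper end of that span. What to allow for on a next step of this class computed alike: 0.5 kcal/mol around the barrier at M06-2X/def2-TZVP with the class's median added, as in eight of ten or more of these steps. For this step the sum did not come within the allowance: 11.0 kcal/mol, 0.6 kcal/mol from its barrier at ωB97M-V/def2-TZVP.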